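What happens in this step, `Fc1cc(F)cc([C:6]#[N+:10][CH-:1]/[CH:3]=[CH:5]\[CH3:7])c1>>Fc1cc(F)cc(/[CH:6]=[N:10]/[CH:1]=[CH:3]\[CH:5]=[CH2:7])c1`, and what barrier does the calculation give for it?

Two bonds have to be looked at: H7-C6 forms and H7-C7 breaks. The step drawn here, read from left to right, is a [1,6] shift of hydrogen from a methyl group, cis to the dipole on the far carbon of the vinyl group, to the nitrile carbon of a C-vinyl nitrile ylide, giving a 2-azatriene.

In the reactant, C6 is triple-bonded to N10 and bears a phenyl ring with fluorine on both meta positions. N10 carries the positive formal charge, and its other neighbour, C1, carries the negative one. From C1 the chain runs through a single bond to C3, which is double-bonded to C5. The chain ends at C7, the methyl carbon that holds H7 and two further hydrogens.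

In the product, both formal charges are gone. C6 holds the former H7 and is double-bonded to N10. C7-C5 rises to a double bond, C5-C3 drops to a single bond, and C3-C1 rises to a double bond. C7 is now a methylene end with its two remaining hydrogens.

The geometries are those optimised in the gas phase, and a solvent model enters by single-point energies on them; one level serves throughout, B3LYP-D3(BJ)/def2-SVP, and the energies are electronic; barriers are heights above the reactant at its lowest located minimum. This step's barrier stands at 11.7 kcal/mol in the gas phase and at 12.8 kcal/mol in a conductor-like polarizable continuum model of acetonitrile: a change of +1.1 kcal/mol. Among the steps counted for the class, 166 in all, the median shift of the barrier is +1.2 kcal/mol; eight of ten lie between +0.8 kcal/mol and +1.5 kcal/mol; this step does not belong to those counted and lies within that span. Should a further step of the class come up, add 1.2 kcal/mol to its barrier in the gas phase to estimate the one in the conductor-like model of acetonitrile, plus or minus 0.4 kcal/mol, the span's greatest distance from the median; the margin is as wide as the shift scatters in the class and says nothing of a model's accuracy. On the present step 11.7 kcal/mol plus 1.2 kcal/mol comes out at 12.9 kcal/mol; the barrier computed in the conductor-like model of acetonitrile is 12.8 kcal/mol, and that leaves 0.1 kcal/mol, inside the margin; had nothing been added, 1.1 kcal/mol would lie between the two.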